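`C[C@@H:6]1[C:4](=O)[NH:1][CH:7]=[CH:2]1`

I start with the ring in which the bonds change. At the saddle point the reacting atoms C6, H6 and C2 form a ring of three atoms. That tells me what kind of step this is: a hydrogen moves from one carbon to its neighbour.

Now the structures. The reactant is `C[C@@H:6]1[C:4](=O)[NH:1][CH:7]=[CH:2]1`. C6 carries a methyl group and H6. C6 is bonded to C4, the carbonyl carbon, and to C2. C2 is drawn double-bonded to C7, and C7 is bonded to N1. N1 links back to C4, so the molecule itself is a ring of five atoms.

The product is `C[C:6]1=[C:4]([O-])[NH+:1]=[CH:7][CH2:2]1`. I go through the changes one at a time. C6-H6 breaks. C2-H6 forms. C6-C4 rises to a double bond. C2-C7 drops to a single bond. C7-N1 rises to a double bond. The bond from C4 to its oxygen drops to a single bond. The oxygen on C4 now bears a formal negative charge and N1 a formal positive one. A neutral lactam has turned into a species with separated formal charges.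

I write the whole step down once: `C[C@@H:6]1[C:4](=O)[NH:1][CH:7]=[CH:2]1>>C[C:6]1=[C:4]([O-])[NH+:1]=[CH:7][CH2:2]1`.

The geometries were optimised at B3LYP-D3(BJ)/def2-SVP. What is open? How high is the barrier there? What do the other levels give on those geometries? How does the reaction energy come out?

Before any energy I fix the convention: unless something else is named, an energy here is an electronic energy at B3LYP-D3(BJ)/def2-SVP in the gas phase, and a barrier is counted from the minimum at the reactant end of the path.

The barrier is my opening question, and the calculation gives the answer level by level: on the geometries optimised at B3LYP-D3(BJ)/def2-SVP, the saddle point's and those of the minima on both sides, the barrier in electronic energy above the minimum at the reactant end of the path in the gas phase comes to 49.5 kcal/mol at B3LYP-D3(BJ)/def2-SVP, 49.1 kcal/mol at B3LYP/def2-SVP, 51.1 kcal/mol at M06-2X/def2-TZVP and 52.4 kcal/mol at ωB97M-V/def2-TZVP.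

Next the reaction energies, in that same order of levels. At the geometry's own level the calculation gives a reaction energy of 33.9 kcal/mol in electronic energy between the minima at the two ends of the path at B3LYP-D3(BJ)/def2-SVP in the gas phase. With the dispersion term left out it gives a reaction energy of 33.5 kcal/mol in electronic energy between the minima at the two ends of the path at B3LYP/def2-SVP//B3LYP-D3(BJ)/def2-SVP in the gas phase. Then comes a reaction energy of 34.7 kcal/mol in electronic energy between the minima at the two ends of the path at M06-2X/def2-TZVP//B3LYP-D3(BJ)/def2-SVP in the gas phase. The remaining level yields a reaction energy of 35.4 kcal/mol in electronic energy between the minima at the two ends of the path at ωB97M-V/def2-TZVP//B3LYP-D3(BJ)/def2-SVP in the gas phase.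

Now the shifts of the barrier against the geometry's own level. On the dispersion term, at B3LYP-D3(BJ)/def2-SVP, in electronic energy, the D3(BJ) dispersion term moves the barrier, counted from the minimum at the reactant end of the path, by 0.5 kcal/mol, which counts as about the same. As for the next level, going from B3LYP-D3(BJ)/def2-SVP to M06-2X/def2-TZVP//B3LYP-D3(BJ)/def2-SVP, in electronic energy in the gas phase, raises the barrier, counted from the minimum at the reactant end of the path, by 1.6 kcal/mol. And for the remaining one, going from B3LYP-D3(BJ)/def2-SVP to ωB97M-V/def2-TZVP//B3LYP-D3(BJ)/def2-SVP, in electronic energy in the gas phase, raises the barrier, counted from the minimum at the reactant end of the path, by 2.8 kcal/mol.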